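The bonds to be made and broken are read off the labelled reaction `CC(C)(C(F)(F)F)[C:3]#[CH:5].Cl[B:9](Cl)[Cl:2]>>CC(C)(C(F)(F)F)/[C:3](=[CH:5]/[Cl:2])[B:9](Cl)Cl`.

As drawn, from left to right, this step is a haloboration of an alkyne, boron and the halogen adding to one side over four centres.

C3-B9 and C5-Cl2 are new bonds on the product side, and B9-Cl2 is lost. On the left, the first molecule is a terminal alkyne: C5 is its terminal carbon and carries the hydrogen, while C3 is its internal carbon, attached to a quaternary carbon that bears two methyl groups and a trifluoromethyl group. The second molecule is boron trichloride, a neutral, three-coordinate boron atom, B9, with three chlorine atoms, of which the one labelled Cl2 is the reacting chlorine. On the right stands a single molecule, a chlorinated alkenyl dichloroborane. Between C3 and C5, the triple bond of the alkyne stands as a double bond in this product. Boron is attached to the internal carbon C3, and chlorine to the terminal carbon C5. The drawing also fixes the geometry of the double bond: B9 and Cl2 stand cis to each other across it, and the quaternary carbon stands trans to Cl2. Neither side carries a formal charge.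

Each reaction energy is the difference between the separate, relaxed molecules of the two sides: what the product side has, less what the reactant side has; the class is one in which two molecules become one; geometries, harmonic frequencies and energies are all computed at B3LYP-D3(BJ)/def2-SVP in the gas phase; each species counts as an ideal gas at 1 atm, 298.15 K. This step's reaction energy is -19.5 kcal/mol in electronic energy and -4.9 kcal/mol in free energy: a correction of +14.6 kcal/mol. +12.3 kcal/mol is the entropy term by itself: two freely moving molecules have become one, which trades translation and rotation for vibration; zero-point energy and thermal enthalpy make up the other +2.3 kcal/mol of the correction. For the 22,021 computed steps of whatever class in which two molecules become one, the largest with 28 non-hydrogen atoms, the middle one of the corrections is +18.1 kcal/mol; four in five stay between +16.1 kcal/mol and +19.7 kcal/mol; where no class is known, add 18.1 kcal/mol to the electronic reaction energy and keep a margin of 2.0 kcal/mol. The margin is too narrow for some kinds of joining, though, whose correction is only about 15 kcal/mol. In this one class 62 steps are counted: median correction +13.7 kcal/mol, four fifths of them between +12.6 kcal/mol and +14.6 kcal/mol; this step's own correction lies at the upper end of that range. The reaction energy in free energy of a further step of this class is estimated by its electronic reaction energy plus 13.7 kcal/mol, the margin being 1.1 kcal/mol (how far that range reaches from its median); the two margins come from how far the corrections scatter; the error of the level itself is in neither. This step by the coarser rule: -1.4 kcal/mol, against -4.9 kcal/mol from the calculation, a gap of 3.5 kcal/mol, outside that rule's margin of 2.0 kcal/mol. With the class known, -19.5 kcal/mol plus 13.7 kcal/mol comes to -5.8 kcal/mol, which leaves 0.9 kcal/mol to the computed -4.9 kcal/mol, inside the class's margin of 1.1 kcal/mol; on this step the class's rule is the closer of the two.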